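Look at what is drawn before you think about energies. The reaction of the methoxymethyl member is `C=C/[CH:4]=[N+:5](/C)[CH2-:6].COCC[C:9]#[CH:8]>>C=C[C@@H:4]1[N:5](C)[CH2:6][C:9](CCOC)=[CH:8]1`. Take `C=C/[CH:4]=[N+:5](\[CH2-:6])C`: C4 carries a vinyl group and a hydrogen, N5 carries a methyl group and the formal positive charge, and C6 is a methylene end with the formal negative charge. The alkyne `[CH:8]#[C:9]CCOC` has a hydrogen on C8 and a chain on C9. Which bonds must form? C4-C8 and C6-C9, in the same step, and the product holds a five-membered ring of C4, N5, C6, C9 and C8.

Now the one change. The second member uses the alkyne `[CH:8]#[C:9]Cc1ncco1` instead. Where does the change sit? Further off than the reacting atoms and their neighbours: the atom beside C9 is a methylene carbon in both members, and the methoxymethyl group or the oxazol-2-yl ring hangs on that methylene. The ring is attached through its carbon between oxygen and nitrogen.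

What would you expect from this? The forecaster judged the ether chain to be a nearly neutral tail. The forecaster reasoned that the oxazole ring would pull some density off C9 and C8 through the methylene. The forecaster thought this would make the alkyne a slightly better partner for the dipole. The forecaster also pictured the ring nitrogen lending a small extra stabilization at the transition state. The forecaster thought the ether chain could offer nothing of the kind. The forecaster expected the oxazol-2-yl member to have the lower barrier, and it guessed a figure for the gap.

Unless something else is named, an energy here is an electronic energy at ωB97M-V/def2-TZVP on geometries from B3LYP-D3(BJ)/def2-SVP in the gas phase and a barrier is counted from the separated molecules. The blind forecast that the oxazol-2-yl member would have the lower barrier holds: the barrier in electronic energy above the separated molecules at ωB97M-V/def2-TZVP//B3LYP-D3(BJ)/def2-SVP in the gas phase for the oxazol-2-yl member, -0.4 kcal/mol, is lower than that for the methoxymethyl member, 4.3 kcal/mol. How wide is the gap? The barrier in electronic energy above the separated molecules at ωB97M-V/def2-TZVP//B3LYP-D3(BJ)/def2-SVP in the gas phase of the oxazol-2-yl member lies 4.7 kcal/mol below that of the methoxymethyl member. The blind forecast of 1.2 kcal/mol for the gap by which the oxazol-2-yl member would lie below the other, both barriers taken in electronic energy above the separated molecules at ωB97M-V/def2-TZVP//B3LYP-D3(BJ)/def2-SVP in the gas phase, came out 3.5 kcal/mol too small.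

Now go to the transition states. C9 is the reacting carbon beside the methylene, and C6-C9 is the new bond it makes, with C4-C8 as its partner. How long are the two? C4-C8 at the transition state of the methoxymethyl member, 2.50 Å, is longer than C6-C9, 2.36 Å, while C6-C9 at the transition state of the oxazol-2-yl member, 2.35 Å, is shorter than C4-C8, 2.51 Å.

And how evenly do the two bonds come on? Bond orders are Wiberg bond orders in the IAO basis, at B3LYP-D3(BJ)/def2-SVP. C6-C9 and C4-C8 are about equally far along at the transition state of the methoxymethyl member, and C6-C9 and C4-C8 are about equally far along at the transition state of the oxazol-2-yl member. The two members are about the same in the C4-C8 distance, the C6-C9 distance, the share of its change in bond order that C4-C8 has made and the share of its change in bond order that C6-C9 has made, all at the transition state.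

Where on the path does the saddle point stand? The transition state is early in both members. And where does the step end? The reaction energy in electronic energy between the separate, relaxed molecules of the two sides at ωB97M-V/def2-TZVP//B3LYP-D3(BJ)/def2-SVP in the gas phase for the oxazol-2-yl member, -84.2 kcal/mol, is lower than that for the methoxymethyl member, -81.0 kcal/mol.

Finally, how far does the effect hang on the level? The barrier in electronic energy above the separated molecules at B3LYP-D3(BJ)/def2-SVP in the gas phase for the oxazol-2-yl member, -2.8 kcal/mol, is lower than that for the methoxymethyl member, 2.1 kcal/mol.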